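Notes to self on the ring closure of `COC(=O)N[C:9](/[CH:7]=[CH:8]\[CH:4]=[CH2:6])=[CH2:3]` to `COC(=O)N[C:9]1=[CH:7][CH:8]=[CH:4][CH2:6][CH2:3]1`.

On seeing the structures, the forecaster thought of a thermal six-electron electrocyclic closure of the triene, with C3 and C6 as the two ends. It reasoned that the cis arrangement at the middle double bond should let the ends reach each other without any isomerisation beforehand. The forecaster assumed that only rotation about the two single bonds into a coiled conformer would be needed. It expected that conformer to lie above the extended minimum, which would add to the barrier as counted from that minimum.

Next the substituent. The carbamate nitrogen is bonded to C9, and C9 is bonded to the end carbon C3. The forecaster reasoned that the nitrogen lone pair would feed into the triene and bring the barrier down against the parent triene. It thought the ester carbonyl of the carbamate would tie up part of that lone pair, so that the effect would be muted. The forecaster concluded that the barrier should come out a little below that of an unsubstituted triene closure.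

For the transition state, the forecaster pictured six electrons spread around the closing ring, with a forming bond that would be long yet engaged. It judged that the shifting of the bonds would be about midway, so that the transition state would be central.

What the drawing itself demands, for bookkeeping: C6-C3 forms. C4-C8 rises to a double bond and C7-C9 rises to a double bond. C6-C4 drops to a single bond, C8-C7 drops to a single bond, and C9-C3 drops to a single bond. The product is a six-membered ring that keeps the carbamate on C9.

Now the calculation, geometry to begin with. The optimised saddle point has a C6-C3 distance of 2.29 Å at the transition state, and the same contact ends as a C6-C3 distance of 1.53 Å at the product end of the path. On that contact: the blind forecast of 2.15 Å for C6-C3 at the transition state was 0.14 Å too short, which counts as a hit.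

A convention before the electronic quantities: the bond orders are of Wiberg's kind, in the IAO basis and the charges are IAO charges, at B3LYP-D3(BJ)/def2-SVP. The new bond shows a C6-C3 bond order of 0.41 at the transition state. The two bonds on their way to double come out with a C4-C8 bond order of 1.41 and a C7-C9 bond order of 1.34. The three former double bonds show a C6-C4 bond order of 1.50, a C8-C7 bond order of 1.46 and a C9-C3 bond order of 1.42. As for the course of the path, along the path the bonds change in one stage. The end carbons carry a charge of -0.27 e on C6 at the reactant end of the path and a charge of -0.34 e on C3. At the saddle point these become a charge of -0.26 e on C6 at the transition state and a charge of -0.29 e on C3. In terms of progress, C6-C3 has covered 39% of the way to its product bond order. The blind forecast that the transition state would be central does not hold: the transition state is early.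

Energies come at the end of these notes, and the convention is this: energies are given in electronic energy with zero-point energy at ωB97M-V/def2-TZVP//B3LYP-D3(BJ)/def2-SVP in the gas phase, unless something else is named, and a barrier is counted from the reactant at its lowest located minimum. Across the whole step the calculation finds a -21.5 kcal/mol reaction energy in electronic energy with zero-point energy between the separate, relaxed molecules of the two sides at ωB97M-V/def2-TZVP//B3LYP-D3(BJ)/def2-SVP in the gas phase. The climb to the saddle point is a 26.5 kcal/mol barrier in electronic energy with zero-point energy above the reactant at its lowest located minimum at ωB97M-V/def2-TZVP//B3LYP-D3(BJ)/def2-SVP in the gas phase. For the height of that climb, the blind forecast of 27.0 kcal/mol for the barrier in electronic energy with zero-point energy above the reactant at its lowest located minimum at ωB97M-V/def2-TZVP//B3LYP-D3(BJ)/def2-SVP in the gas phase was 0.5 kcal/mol too high, which counts as a hit.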